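`N#CC[N:3]=[N+:1]=[N-:7].CC[C:4](C)=[CH2:5]`

Between N3, N7, C4 and C5, which bonds have to be made and which broken in `N#CC[N:3]=[N+:1]=[N-:7].CC[C:4](C)=[CH2:5]>>CC[C@:4]1(C)[N:7]=[N:1][N:3](CC#N)[CH2:5]1`?

As drawn, from left to right, this step is a 1,3-dipolar cycloaddition of an azide to an alkene.

Two bonds are new on the product side: N3-C5 forms, and N7-C4 forms. As drawn, no pair of atoms loses its bond outright. N3-N1 drops to a single bond, and C5-C4 drops to a single bond.

What reacts on the left? `N#CC[N:3]=[N+:1]=[N-:7]` is an azide, a chain of three nitrogens running N3, N1, N7, with a formal plus charge on N1 and a formal minus charge on N7. N3 carries the cyanomethyl group, a methylene joined to a cyano group. `[CH2:5]=[C:4](C)CC` is an alkene with its double bond between C4 and C5. C5 is a methylene end with two hydrogens, and C4 carries a methyl group and an ethyl group.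

What stands on the right? `CC[C@@:4]1(C)[CH2:5][N:3](CC#N)[N:1]=[N:7]1` is one neutral molecule with a ring of five atoms: C4, N7, N1, N3 and C5. The ring's double bond lies between N7 and N1.

What do the new bonds leave at the ring atoms? N3 has three single bonds, to N1, to C5 and to the cyanomethyl group. C4 has four different neighbours and is drawn as a single stereocentre.

One set of geometries, optimised at B3LYP-D3(BJ)/def2-SVP, serves both levels; the energies are electronic, in the gas phase; each reaction energy is taken between the separate, relaxed molecules of the two sides.

This step's reaction energy reads -32.6 kcal/mol at B3LYP-D3(BJ)/def2-SVP and -25.8 kcal/mol at B3LYP-D3(BJ)/def2-TZVP; the shift is +6.8 kcal/mol.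

Over 636 counted steps of this class, the median shift is +6.8 kcal/mol, with eight of ten between +6.1 kcal/mol and +8.1 kcal/mol; this step is among those counted and lies inside that span.

For a further step of this class, add 6.8 kcal/mol to its reaction energy at B3LYP-D3(BJ)/def2-SVP to estimate the one at B3LYP-D3(BJ)/def2-TZVP, with a margin of 1.3 kcal/mol (how far that span reaches from its median); that margin is on the change of level alone.

On this step -32.6 kcal/mol plus 6.8 kcal/mol gives -25.8 kcal/mol, which is the value computed at B3LYP-D3(BJ)/def2-TZVP to the tenth. This step's reaction energy is better taken from ωB97M-V/def2-TZVP, which on the same geometries gives -35.6 kcal/mol.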